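Student: How high is the barrier for `CC/[CH:1]=[N+:2](/C)[CH2-:9].C[C:6](CC#N)=[CH2:5]>>CC[C@@H:1]1[N:2](C)[CH2:9][CH2:5][C@:6]1(C)CC#N`, and what does the transition state look like?

Tutor: The forecaster thought that a dipole carrying only an ethyl group on C1 and a methyl group on N2 should have high frontier orbitals and be very reactive. Let us set that thought beside the drawing. The step drawn here, read from left to right, is a 1,3-dipolar cycloaddition of an azomethine ylide to an alkene. Partner A is `[CH2-:9]/[N+:2](C)=[CH:1]\CC`, which bears C1, N2 and C9, and partner B is `[CH2:5]=[C:6](C)CC#N`, which bears C5 and C6. In the drawing, C1 carries the ethyl group and N2 carries a methyl group, while C9 is a bare methylene end. C6 carries a methyl group and a cyanomethyl group, and C5 is the terminal methylene of the double bond. Two bonds form, C1-C6 and C9-C5, and they close a five-membered ring.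

Now back to the reasoning, which used nothing beyond such a drawing. The forecaster reasoned that the methylene between the cyano group and the double bond would insulate that group. It judged that partner B should behave like a simple hydrocarbon alkene. The forecaster thought such a pair should react easily. It reasoned that the main cost should come from the bond between C1 and C6. It argued that a quaternary C6 and an ethyl group on C1 would make that join the costly one. It expected a barrier somewhat above that of a pair without those substituents.

The same thinking went on to the lengths. The forecaster expected C9-C5 to be the shorter of the two forming bonds since it would join two unsubstituted carbons. It expected C1-C6 to stay noticeably longer since it would link two substituted carbons. It reasoned that forming two sigma bonds at the cost of two pi interactions should release a great deal of energy. It expected the transition state to lie early on that account, with both forming bonds still long.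

Turn now to the computed path, and take the climb to the saddle point first. Unless the sentence names something else, read every energy as electronic energy at ωB97M-V/def2-TZVP on geometries from B3LYP-D3(BJ)/def2-SVP in the gas phase and every barrier as measured from the separated molecules. For this step the calculation gives a barrier that comes to 3.8 kcal/mol in electronic energy above the separated molecules at ωB97M-V/def2-TZVP//B3LYP-D3(BJ)/def2-SVP in the gas phase. The blind forecast of 11.5 kcal/mol for the barrier in electronic energy above the separated molecules at ωB97M-V/def2-TZVP//B3LYP-D3(BJ)/def2-SVP in the gas phase was 7.7 kcal/mol too high. Reaching that point takes 8.9 kcal/mol of electronic energy to distort partner A into its transition-state shape at B3LYP-D3(BJ)/def2-SVP in the gas phase. It also takes 7.7 kcal/mol of electronic energy to distort partner B into its transition-state shape at B3LYP-D3(BJ)/def2-SVP in the gas phase. Against these stands an electronic interaction energy of -17.1 kcal/mol between the two distorted partners at the transition state at B3LYP-D3(BJ)/def2-SVP in the gas phase. The full step comes with a reaction energy that comes to -70.7 kcal/mol in electronic energy between the separate, relaxed molecules of the two sides at ωB97M-V/def2-TZVP//B3LYP-D3(BJ)/def2-SVP in the gas phase.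

Next, look at the new bonds in the optimised structure of the saddle point. One of them shows a C1-C6 distance of 2.53 Å at the transition state. The forecast of 2.45 Å for C1-C6 was 0.08 Å too short, which counts as a hit. For the other new bond there is a C9-C5 distance of 2.42 Å. The forecast of 2.15 Å for C9-C5 was 0.27 Å too short. The product has a C1-C6 distance of 1.55 Å at the product end of the path and a C9-C5 distance of 1.54 Å.

Charges are IAO charges and bond orders are Wiberg bond orders in the IAO basis, at B3LYP-D3(BJ)/def2-SVP. The two new bonds show a C1-C6 bond order of 0.24 at the transition state and a C9-C5 bond order of 0.29. In the old framework the same structure has a C1-N2 bond order of 1.31, a C6-C5 bond order of 1.62 and a C9-N2 bond order of 1.32. Between the partners at that point, partner A has given up 0.16 e of charge at the transition state, and partner B has taken up 0.16 e of charge at the transition state. C1-C6 has made 23% of its change in bond order at the transition state, and C9-C5 has made 27% of its change in bond order. On average the two forming bonds stand at 25% of their change in bond order, with a synchronicity of 0.92 at the transition state. The blind forecast that the transition state would be early holds: this is an early transition state.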